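I start with what the forecaster could see. It had the two drawn molecules, the product, the bonds that change, the level and the medium. It saw no energy, no length, no bond order from the calculation.

The structures first. Partner A is `N=[C:1]=[O:3]`, which bears C1 and O3, and partner B is `[CH:4]#[C:2]O`, which bears C2 and C4. The product is `[H]/N=[C:1]1/[O:3][CH:4]=[C:2]1O`, a ring of four atoms with the nitrogen left outside it on a double bond. Two new bonds close that ring. C2-C1 forms. C4-O3 forms. No bond is broken outright. C2 carries the hydroxyl group, C4 carries the hydrogen.

Now the forecaster's reasoning. The forecaster reasoned that C1 would be the electrophilic atom of its molecule. It thought that the hydroxyl group would push electron density onto C4 and leave C2 the weaker nucleophile. To the forecaster the required pairing should therefore be the mismatched one. It reasoned that the weaker nucleophile would have to attack C1, while C4 would have to bond to an oxygen expected to be electron-rich itself. The forecaster argued that this mismatch would take away the help of a polarised approach, so it expected the barrier to be raised. It also expected the small ring of the product to give the step no thermodynamic pull. For the geometry, the forecaster judged that C2-C1 should be the further along of the two new bonds, since it thought C1 the truly electrophilic atom. It expected C4-O3 to trail, since it pictured both atoms as electron-rich. The forecaster concluded that the transition state should be called central, with both distances expected to be still away from their final values.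

I move to the calculation, geometry first. The reacting atoms form a ring of four atoms at the saddle point. The optimised saddle point has C2-C1 at 1.69 Å at the transition state. On this carbon-carbon contact, the forecast of 1.95 Å for C2-C1 is 0.26 Å longer than the calculated value. I go on to the other new bond. There the structure shows C4-O3 at 2.21 Å. The forecast of 2.15 Å for C4-O3 is 0.06 Å shorter than the calculated value and counts as a hit.

How far have the bonds come? I need a convention here: the bond orders are of Wiberg's kind, in the IAO basis and the charges are IAO charges, at B3LYP-D3(BJ)/def2-SVP. C2-C1 has made 64% of its change in bond order at the transition state. C4-O3 has made 22% of its change in bond order. I take the mean as well: the two forming bonds have made 43% of their change in bond order on average. As to where the saddle point lies on the path, the blind forecast that the transition state would be central holds: the transition state is central.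

What is left is the height. A word on bookkeeping: what follows is electronic energy at M06-2X/def2-TZVP on geometries from B3LYP-D3(BJ)/def2-SVP in the gas phase wherever nothing else is named, with each barrier counted from the separated molecules. I look at the partners one at a time. Bending costs 30.9 kcal/mol of electronic energy to distort partner A into its transition-state shape at B3LYP-D3(BJ)/def2-SVP in the gas phase. The other side needs 15.8 kcal/mol of electronic energy to distort partner B into its transition-state shape at B3LYP-D3(BJ)/def2-SVP in the gas phase. Between them the calculation finds an electronic interaction energy of 5.0 kcal/mol between the two distorted partners at the transition state at B3LYP-D3(BJ)/def2-SVP in the gas phase. The climb at the geometry level is a barrier in electronic energy above the separated molecules at B3LYP-D3(BJ)/def2-SVP in the gas phase that comes to 51.7 kcal/mol. The single-point energy yields a barrier in electronic energy above the separated molecules at M06-2X/def2-TZVP//B3LYP-D3(BJ)/def2-SVP in the gas phase that comes to 62.5 kcal/mol. For the height, the blind forecast of 32.0 kcal/mol for the barrier in electronic energy above the separated molecules at M06-2X/def2-TZVP//B3LYP-D3(BJ)/def2-SVP in the gas phase lies 30.5 kcal/mol under the calculated value.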